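`C[B:6](C)[C@H:9]1[CH:3]=[CH:7][CH:8]=[C:1]1Br>>C[B:6](C)[C@@H:3]1[CH:9]=[C:1](Br)[CH:8]=[CH:7]1`

`C[B:6](C)[C@H:9]1[CH:3]=[CH:7][CH:8]=[C:1]1F>>C[B:6](C)[C@@H:3]1[CH:9]=[C:1](F)[CH:8]=[CH:7]1`

As drawn, from left to right, either reaction is a [1,5]-sigmatropic shift of a boryl group around a cyclopentadiene ring.

Same in both: boron B6 carries two methyl groups and is bonded to C9, the saturated carbon of a five-membered carbon ring that runs C9, C3, C7, C8, C1 and back to C9. In both reactions B6-C3 forms and B6-C9 breaks. C3-C7 drops to a single bond, C8-C1 drops to a single bond, C9-C1 rises to a double bond, and C7-C8 rises to a double bond. The one change between the two: C1 carries bromine in the bromo member and fluorine in the fluoro member. C1 has no bond to boron on either side of the reaction; it is next to C9, the atom that parts from boron, and two bonds from C3. Each product has the dimethylboryl group on C3, which keeps its hydrogen, and the halogen still on C1, with C9 between them.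

One set of geometries, from B3LYP-D3(BJ)/def2-SVP, serves both levels; for either member a barrier is the height above the reactant at its lowest located minimum; at 1.0 kcal/mol or less a gap counts as too close to call; the barriers are given in electronic energy, in the gas phase. The bromo member comes to a barrier of 4.7 kcal/mol at B3LYP-D3(BJ)/def2-SVP, the fluoro member to one of 3.5 kcal/mol: the fluoro member has the lower barrier, by 1.2 kcal/mol. For the bromo member the barrier at ωB97M-V/def2-TZVP is 4.3 kcal/mol, for the fluoro member it is 3.1 kcal/mol; between the two lies a gap of 1.2 kcal/mol, the fluoro member being the lower. The change from B3LYP-D3(BJ)/def2-SVP to ωB97M-V/def2-TZVP moves the bromo member's barrier by -0.4 kcal/mol and the fluoro member's by -0.4 kcal/mol; the gap, the fluoro member's barrier less the bromo member's, stays at -1.2 kcal/mol: unchanged to the tenth. Over 71 counted pairs, made of 53 reactions of this class, by size, the median move is 0.6 kcal/mol for a barrier and 0.6 kcal/mol for a gap, and eight gaps of ten move by 0.9 kcal/mol or less; counted over the 45 pairs whose gap is called at B3LYP-D3(BJ)/def2-SVP: the same order at ωB97M-V/def2-TZVP in 31, the other order in none, too close to call in 14; the count takes in this pair too. Turning to a further pair of the class, the estimate of the gap at ωB97M-V/def2-TZVP is the gap at B3LYP-D3(BJ)/def2-SVP, to within 0.9 kcal/mol in eight cases of ten; a barrier's own median move, 0.6 kcal/mol, does not exceed a gap's 0.6 kcal/mol; how true either level is lies outside these numbers. With 0.0 kcal/mol, the move of this pair's gap lies within the allowance of 0.9 kcal/mol; the fluoro member has the lower barrier at B3LYP-D3(BJ)/def2-SVP and at ωB97M-V/def2-TZVP alike: the order holds.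

How often such an estimate holds was counted on some computed cases of the class; for further cases it may hold less often.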